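In the reaction `CC(C)[C@@]1(C)C[C@H:1]2[C:6](=O)[O:2][C@@H:5]1[CH:7]=[CH:4]2>>O=[C:6]=[O:2].CC(C)[C@@]1(C)C[CH:1]=[CH:4][CH:7]=[CH:5]1`, C5 carries the ring oxygen O2 and stands next to a quaternary carbon with a methyl group and an isopropyl group. C1 carries the carbonyl carbon C6 and stands next to a methylene group. The bridge of C6 and O2 links C1 to C5, and a double bond between C4 and C7 joins the same two carbons along the other side. The carbocycle of the reactant has six ring atoms.

Two bonds break, C1-C6 and C5-O2. In the drawn products C1-C4 rises to a double bond and C7-C5 rises to a double bond, while C4-C7 drops to a single bond. O2-C6 rises to a double bond as well. The step drawn here, read from left to right, is a retro-Diels-Alder loss of carbon dioxide from the bicyclic adduct of a 2-pyrone and an alkene.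

From these structures one would expect six electrons to shift around a ring, and that should give a single transition state with no intermediate. The forecaster reasoned that C5-O2 is the more polar and weaker bond and that the lone pairs on O2 would help it stretch. It reasoned that C1-C6 would resist stretching for longer. The transition state was expected to lie roughly midway between reactant and products. The forecaster argued that the barrier would come from the cost of partly breaking two single bonds before the new double bonds were set up.

Unless something else is named, an energy here is an electronic energy at B3LYP-D3(BJ)/def2-SVP in the gas phase, and a barrier is counted from the minimum at the reactant end of the path. The bond orders are of Wiberg's kind, in the IAO basis and the charges are IAO charges.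

The path can now be followed through C1-C6 and C5-O2. Take these two bonds near the start of the stretch: 3% into the stretch of the path in which the bonds change, the electronic energy at B3LYP-D3(BJ)/def2-SVP in the gas phase stands at 9.6 kcal/mol above the minimum at the reactant end of the path; C1-C6 is 1.53 Å long (bond order 0.92), C5-O2 is 1.64 Å long (0.81).

How many stages does the path have? The blind forecast that the path would run in one stage holds: the path runs in one stage.

How high is the barrier? The calculation gives a barrier in electronic energy above the minimum at the reactant end of the path at ωB97M-V/def2-TZVP//B3LYP-D3(BJ)/def2-SVP in the gas phase that comes to 39.7 kcal/mol. Beside it stands a barrier in electronic energy above the minimum at the reactant end of the path at B3LYP-D3(BJ)/def2-SVP in the gas phase that comes to 32.6 kcal/mol. The blind forecast of 33.0 kcal/mol for the barrier in electronic energy above the minimum at the reactant end of the path at B3LYP-D3(BJ)/def2-SVP in the gas phase came out 0.4 kcal/mol too high, which counts as a hit.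

Where does the transition state lie? The transition state lies at 53% of the stretch of the path in which the bonds change. The blind forecast that the transition state would be central holds: judged by how far the bond changes have come at the transition state, 55% on average (under 40% early, over 60% late), the transition state is central; the per cent of the stretch says where it lies on the way, which is another measure.

In which order do the two bonds change? The blind forecast that C5-O2 would change before C1-C6 along the path holds: along the path C1-C6 lags behind C5-O2. C5-O2 is half changed at 39% of the stretch of the path in which the bonds change, and C1-C6 is half changed at 61% of that stretch.

Now C1-C6 and C5-O2 once more: 53% into the stretch of the path in which the bonds change, the electronic energy at B3LYP-D3(BJ)/def2-SVP in the gas phase stands at 32.6 kcal/mol above the minimum at the reactant end of the path; C1-C6 is 1.79 Å long (bond order 0.59), C5-O2 is 2.23 Å long (0.25).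

The point at 53% of that stretch is not the path's end: its energy stands 39.8 kcal/mol above the minimum at the product end of the path. The step has a reaction energy in electronic energy between the minima at the two ends of the path at B3LYP-D3(BJ)/def2-SVP in the gas phase that comes to -7.2 kcal/mol.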